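Start with the four-membered ring of the reactant, `CC[C:9]1=[CH:1][S:5][C@H:2]1C`. C2 carries a methyl group and one hydrogen, and it is bonded to S5 and to C9. C9 carries an ethyl group, and a double bond joins it to C1. C1 carries one hydrogen and is bonded to S5.

What must change in this ring? The product is `CC/[C:9]([CH:1]=[S:5])=[CH:2]\C`. The methyl group stays on C2 and the ethyl group stays on C9. S5-C2 breaks, so the ring is open. In the drawn product, S5-C1 rises to a double bond, C9-C2 rises to a double bond, and C1-C9 drops to a single bond. The step drawn here, read from left to right, is a four-electron ring opening of a 2H-thiete.

Where do the energies of this step come from? The saddle point and the minima on both sides were optimised at B3LYP-D3(BJ)/def2-SVP in the gas phase, and every other level named below is a single point on those geometries. The level is B3LYP-D3(BJ)/def2-SVP in the gas phase, the energies are given in electronic energy and a barrier is counted from the reactant at its lowest located minimum, unless something else is named.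

What does going to each of the other levels do to the barrier? Take the shifts one at a time, beginning with the levels that use the first basis set named below. Going from B3LYP-D3(BJ)/def2-SVP to B3LYP/6-31G(d)//B3LYP-D3(BJ)/def2-SVP, in electronic energy in the gas phase, moves the barrier, counted from the reactant at its lowest located minimum, by 0.4 kcal/mol: the two values count as about the same (this shift includes the effect of dropping the dispersion correction). A second single point comes next. Going from B3LYP-D3(BJ)/def2-SVP to B3LYP-D3(BJ)/6-31G(d)//B3LYP-D3(BJ)/def2-SVP, in electronic energy in the gas phase, moves the barrier, counted from the reactant at its lowest located minimum, by 0.6 kcal/mol: the two values count as about the same. The remaining two levels share another functional. Going from B3LYP-D3(BJ)/def2-SVP to M06-2X/6-311+G(d,p)//B3LYP-D3(BJ)/def2-SVP, in electronic energy in the gas phase, raises the barrier, counted from the reactant at its lowest located minimum, by 4.9 kcal/mol. Going from B3LYP-D3(BJ)/def2-SVP to M06-2X/6-31G(d)//B3LYP-D3(BJ)/def2-SVP, in electronic energy in the gas phase, raises the barrier, counted from the reactant at its lowest located minimum, by 5.3 kcal/mol.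

What, then, are the barriers themselves? Headed by the geometry's own level and kept in the same order, on the geometries optimised at B3LYP-D3(BJ)/def2-SVP, the saddle point's and those of the minima on both sides, the barrier in electronic energy above the reactant at its lowest located minimum in the gas phase comes to 22.9 kcal/mol at B3LYP-D3(BJ)/def2-SVP, 22.5 kcal/mol at B3LYP/6-31G(d), 22.3 kcal/mol at B3LYP-D3(BJ)/6-31G(d), 27.8 kcal/mol at M06-2X/6-311+G(d,p) and 28.2 kcal/mol at M06-2X/6-31G(d).

One question remains: where does the open chain lie against the ring? The step comes out with a reaction energy of -9.4 kcal/mol in electronic energy between the reactant and the product, each at its lowest located minimum at B3LYP-D3(BJ)/def2-SVP in the gas phase. Next stands a reaction energy of -9.3 kcal/mol in electronic energy between the reactant and the product, each at its lowest located minimum at B3LYP/6-31G(d)//B3LYP-D3(BJ)/def2-SVP in the gas phase. Then comes a reaction energy of -9.6 kcal/mol in electronic energy between the reactant and the product, each at its lowest located minimum at B3LYP-D3(BJ)/6-31G(d)//B3LYP-D3(BJ)/def2-SVP in the gas phase. The fourth value is a reaction energy of -5.5 kcal/mol in electronic energy between the reactant and the product, each at its lowest located minimum at M06-2X/6-311+G(d,p)//B3LYP-D3(BJ)/def2-SVP in the gas phase. The series ends with a reaction energy of -5.6 kcal/mol in electronic energy between the reactant and the product, each at its lowest located minimum at M06-2X/6-31G(d)//B3LYP-D3(BJ)/def2-SVP in the gas phase.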